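`CCS[C@H]1C[C@@H:6]2[N:5]=[N:3][C@@:1]1(C)[N:2]=[N:4]2>>CCS[C@H]1C[CH:6]=[N:5][N:3]=[C:1]1C.[N:4]#[N:2]`

`CC(=O)N[C@H]1C[C@@H:6]2[N:5]=[N:3][C@@:1]1(C)[N:2]=[N:4]2>>CC(=O)N[C@H]1C[CH:6]=[N:5][N:3]=[C:1]1C.[N:4]#[N:2]`

One class holds both reactions shown: taken from left to right as drawn, either one is a retro-Diels-Alder loss of dinitrogen from the bridged adduct of an azine and an alkene or allene.

Both reactions share one bicyclic frame on the left-hand side: the bridgeheads C1 and C6 are linked by three bridges of two atoms each. One bridge consists of N2 and N4, joined by a double bond; another consists of N3 and N5, also joined by a double bond; the third is a pair of carbons, a methylene bonded to C6 and a methine bonded to C1. The right-hand side of each reaction holds two molecules: dinitrogen, made of N2 and N4, and a six-membered ring of C1, N3, N5, C6 and the two carbons of the third bridge. C1-N2 breaks, and N4-C6 breaks. C1-N3 rises to a double bond. C6-N5 rises to a double bond. N5-N3 drops to a single bond. N2-N4 rises to a triple bond. The one group that is changed stands on the methine carbon: the ethylthio group, attached through sulfur, in the ethylthio member, and the acetamido group, attached through nitrogen, in the acetamido member. On both sides that carbon is bonded to C1, which places the group next to an atom whose bonds change; the methylene carbon lies between it and C6.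

Structures are not part of the comparison: reactants and products are the gas-phase ones in both media; for both members the reaction energy is taken between the separate, relaxed molecules of the two sides, right-hand side less left-hand side; the reaction energies compared are electronic ones, from the single level B3LYP-D3(BJ)/def2-SVP; two reaction energies within 1.0 kcal/mol of each other are too close to call; otherwise the more negative one is named as the lower.

Taken in the gas phase, the reaction energy is -34.0 kcal/mol in the ethylthio member's case and -32.1 kcal/mol in the acetamido member's; the ethylthio member's reaction energy is the lower of the two, by 1.9 kcal/mol.

In a conductor-like polarizable continuum model of acetonitrile, -34.8 kcal/mol is computed as the reaction energy of the ethylthio member, -32.2 kcal/mol as that of the acetamido member; the ethylthio member's reaction energy is the lower of the two, by 2.6 kcal/mol.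

The difference, the acetamido member's reaction energy less the ethylthio member's, is what a formal exchange would cost or give: the acetamido member's reaction forwards together with the ethylthio member's backwards.

Between the gas phase and the conductor-like model of acetonitrile the shifts in reaction energy are -0.8 kcal/mol for the ethylthio member, -0.1 kcal/mol for the acetamido member; with its sign, the difference is +1.9 kcal/mol before and +2.6 kcal/mol after the change, 0.7 kcal/mol apart.

In this class, where 416 pairs of 385 reactions are counted, signs aside, the median is 2.4 kcal/mol for a reaction energy's shift and 0.3 kcal/mol for a difference's change, and 0.7 kcal/mol bounds the change in eight pairs out of ten; for the 191 pairs that can be ranked in the gas phase, the ranking in the conductor-like model of acetonitrile is the same in 157, reversed in none and too close to call in 34; the pairs counted for the class include this pair.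

Given a further pair from this class, estimate the difference in the conductor-like model of acetonitrile by the one in the gas phase; eight times out of ten the two lie within 0.7 kcal/mol; the lower member stays the lower in 157 of 191 pairs that can be ranked; single reaction energies are shifted at least twice as much, 2.4 kcal/mol against 0.3 kcal/mol in the median; the accuracy of the continuum model is not what these counts test.

This pair's own difference changes by 0.7 kcal/mol between the two settings, within the rule's 0.7 kcal/mol; the ranking is the same both times: the ethylthio member lies lower in the gas phase and in the conductor-like model of acetonitrile.

How often such an estimate holds was counted on some computed cases of the class; for further cases it may hold less often.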